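`Cc1cccc([C:9]#[N+:7][S-:8])c1.CO[CH:5]=[CH2:2]`

On the alkene of each reaction one group sits on C5: methoxy in `Cc1cccc([C:9]#[N+:7][S-:8])c1.CO[CH:5]=[CH2:2]>>CO[C@H:5]1[C:9](c2cccc(C)c2)=[N:7][S:8][CH2:2]1`, methyl in `Cc1cccc([C:9]#[N+:7][S-:8])c1.C[CH:5]=[CH2:2]>>Cc1cccc([C:9]2=[N:7][S:8][CH2:2][C@H:5]2C)c1`. C2, the other alkene carbon, bears only hydrogens. The partner is the same in both reactions, with the aryl ring on C9 and C9 joined through N7 to S8. That one group is the only difference. It stands directly on a reacting atom: C9-C5 forms at the carbon that carries it, and S8-C2 forms at the neighbouring alkene carbon. Each product holds a five-membered ring.

From the structures one would expect C9 to be the electrophilic end of the dipole. The forecaster reasoned, mistakenly, that an oxygen on C5 would raise electron density at the carbon attacked by C9; in an enol ether the oxygen raises it at the far carbon, here C2. It reasoned that the oxygen could not stabilise positive character developing at C2. A methyl group on C5 should be a mild donor that leaves the alkene open to this orientation. The forecaster concluded that the methyl member would have the lower barrier and guessed a size for the gap.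

The level is ωB97M-V/def2-TZVP//B3LYP-D3(BJ)/def2-SVP in the gas phase and the energies are given in electronic energy, unless something else is named; a barrier is counted from the separated molecules. The blind forecast that the methyl member would have the lower barrier holds: the barrier in electronic energy above the separated molecules at ωB97M-V/def2-TZVP//B3LYP-D3(BJ)/def2-SVP in the gas phase for the methoxy member, 13.6 kcal/mol, is higher than that for the methyl member, 10.9 kcal/mol. On the size of the gap, the blind forecast of 1.5 kcal/mol for the gap by which the methyl member would lie below the other, both barriers taken in electronic energy above the separated molecules at ωB97M-V/def2-TZVP//B3LYP-D3(BJ)/def2-SVP in the gas phase, came out 1.2 kcal/mol too small, which counts as a hit. In the calculation, the barrier in electronic energy above the separated molecules at ωB97M-V/def2-TZVP//B3LYP-D3(BJ)/def2-SVP in the gas phase of the methyl member lies 2.7 kcal/mol below that of the methoxy member. A second comparison of the barriers stands beside this one: the barrier in electronic energy above the separated molecules at B3LYP-D3(BJ)/def2-SVP in the gas phase for the methyl member, 6.5 kcal/mol, is lower than that for the methoxy member, 8.4 kcal/mol. At the end of the step stands the ring product: the reaction energy in electronic energy between the separate, relaxed molecules of the two sides at ωB97M-V/def2-TZVP//B3LYP-D3(BJ)/def2-SVP in the gas phase for the methyl member, -51.3 kcal/mol, is lower than that for the methoxy member, -46.8 kcal/mol.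

Now the transition states. The charges are IAO charges and the bond orders are of Wiberg's kind, in the IAO basis, at B3LYP-D3(BJ)/def2-SVP. As for the position on the path, the transition state is early in both members. Take the two forming bonds, C9-C5 and S8-C2, with the atoms C9 and S8 at their ends. The two members are about the same in the mean share of their change in bond order that the two forming bonds have made, the charge on C9, the charge on S8 and the synchronicity, all at the transition state. The atom to ask about next is C5, the carrier of the changed group. The charge on C5 at the transition state of the methoxy member, 0.04 e, is more positive than that at the transition state of the methyl member, -0.15 e. Then comes C2, the alkene carbon that bonds to S8. The charge on C2 at the transition state of the methyl member, -0.28 e, is more positive than that at the transition state of the methoxy member, -0.34 e. Does the charge on C2 go along with the barrier in this pair?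

In this pair the lower barrier in electronic energy above the separated molecules at ωB97M-V/def2-TZVP//B3LYP-D3(BJ)/def2-SVP in the gas phase goes with the less negative charge on C2 at the transition state.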